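Read from the structures in `[H]/[N:3]=[NH+:6]\[CH-:5]C.N[CH2:8]O>>C[CH:5]([NH:6][NH2:3])[CH:8](N)O`, C5 bears a methyl group, one hydrogen and a formal negative charge, and its neighbour N6 bears one hydrogen and a formal positive charge; C8 bears an amino group, a hydroxyl group, one further hydrogen and H8. The steps classed with this one are steps that start from two molecules, taken from a public data set and computed anew; they share one pattern of bonds with it: a carbon-carbon bond forms, a hydrogen-nitrogen bond forms, a carbon-hydrogen bond breaks and a nitrogen-nitrogen double bond becomes a single bond. The sorting looks at the changing bonds and at which of them share an atom, at nothing beyond in the molecules; the members hold up to 9 non-hydrogen atoms.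

The partner with the two formal charges is neutral overall, and its chain runs from C5 through N6 to N3, a terminal nitrogen that bears one hydrogen and is doubly bonded to N6. The other partner is aminomethanol, a neutral molecule with a single carbon atom, C8. Two bonds form and one breaks. C8-C5 forms and joins the carbon of aminomethanol to the negatively charged carbon of its partner. C8-H8 breaks and N3-H8 forms, which passes H8 from carbon to the terminal nitrogen. N6-N3 drops to a single bond. At the saddle point the reacting atoms C5, N6, N3, H8 and C8 form a ring of five atoms. The product, `C[CH:5]([NH:6][NH2:3])[CH:8](N)O`, has a new carbon-carbon bond in place of the C8-H8 bond, N3 now bears two hydrogens, and C5 and N6 are now uncharged.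

The geometries come from B3LYP-D3(BJ)/def2-SVP; the barriers, electronic energies in the gas phase, count from the separated molecules. This step's barrier reads 33.6 kcal/mol at B3LYP-D3(BJ)/def2-SVP and 37.2 kcal/mol at ωB97M-V/def2-TZVP, a move by +3.6 kcal/mol. Eight of ten of the 44 steps of its class computed alike show a move between +0.8 kcal/mol and +4.4 kcal/mol, with a median of +2.3 kcal/mol: this step lies inside that span. The barrier at ωB97M-V/def2-TZVP of a next step computed alike is estimated by its barrier at B3LYP-D3(BJ)/def2-SVP with the class's median added, give or take 2.1 kcal/mol: it held in eight of ten or more of these steps. With nothing added this step's barriers at B3LYP-D3(BJ)/def2-SVP and at ωB97M-V/def2-TZVP lie 3.6 kcal/mol apart; adding the median gives 35.9 kcal/mol and leaves 1.3 kcal/mol: within the allowance. This step belongs to the 44 steps counted.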